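How high is the barrier of the step `C[N:9]=[N+:2]=[N-:8].CN(C)C(=O)[C:6]1=[CH:5]CCC1>>CN(C)C(=O)[C@:6]12CCC[C@H:5]1[N:8]=[N:2][N:9]2C`, and which number deserves that name?

The alkene carbon C6 carries the dimethylamide group and belongs to a carbocycle of five atoms, while its partner C5 carries one hydrogen. In the other molecule N9 carries the methyl group, the middle atom N2 bears the positive formal charge and the terminal atom N8 the negative one. N9-C6 and N8-C5 are the new bonds, so a ring of C6, C5, N8, N2 and N9 closes on the carbocycle. C6-C5 drops to a single bond, and N9-N2 drops to a single bond. As drawn, from left to right, this step is a 1,3-dipolar cycloaddition of an azide to an alkene.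

The forecaster reasoned that the barrier should rise somewhat at C6, the carbon that becomes quaternary. Loss of conjugation between the carbonyl and the double bond should cost some stabilization as well. The forecaster reasoned that turning two pi bonds into two new single bonds should release much energy. It expected the fused bicyclic product and the sacrificed amide conjugation to temper that release.

A barrier needs a convention before it can be quoted. Unless something else is named, an energy here is an electronic energy at ωB97M-V/def2-TZVP on geometries from B3LYP-D3(BJ)/def2-SVP in the gas phase and a barrier is counted from the separated molecules. The step then shows a barrier that comes to 16.4 kcal/mol above the separated molecules, in electronic energy at ωB97M-V/def2-TZVP//B3LYP-D3(BJ)/def2-SVP in the gas phase. As to the climb, the blind forecast of 20.5 kcal/mol for the barrier in electronic energy above the separated molecules at ωB97M-V/def2-TZVP//B3LYP-D3(BJ)/def2-SVP in the gas phase proved 4.1 kcal/mol too high.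

The answer now moves from this electronic value through the other kinds of energy. Zero-point energy leads to a barrier that comes to 17.7 kcal/mol above the separated molecules, in electronic energy with zero-point energy at ωB97M-V/def2-TZVP//B3LYP-D3(BJ)/def2-SVP in the gas phase. Enthalpy gives a barrier that comes to 17.0 kcal/mol above the separated molecules, in enthalpy at ωB97M-V/def2-TZVP//B3LYP-D3(BJ)/def2-SVP in the gas phase. Next comes the quantity that enters the rate of the step. The harmonic treatment comes with a barrier that comes to 30.8 kcal/mol above the separated molecules, in free energy (harmonic, 1 atm) at ωB97M-V/def2-TZVP//B3LYP-D3(BJ)/def2-SVP in the gas phase. The low modes after Grimme bring a barrier that comes to 31.3 kcal/mol above the separated molecules, in free energy (low modes after Grimme, 1 atm) at ωB97M-V/def2-TZVP//B3LYP-D3(BJ)/def2-SVP in the gas phase. A change of standard state brings a barrier that comes to 28.9 kcal/mol above the separated molecules, in free energy (harmonic, 1 M) at ωB97M-V/def2-TZVP//B3LYP-D3(BJ)/def2-SVP in the gas phase. The same change with the low modes after Grimme brings a barrier that comes to 29.4 kcal/mol above the separated molecules, in free energy (low modes after Grimme, 1 M) at ωB97M-V/def2-TZVP//B3LYP-D3(BJ)/def2-SVP in the gas phase.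

The saddle point can also be reached from a second starting point. The two partners form a complex at the reactant end of the path, a minimum of its own. That complex gives a barrier that comes to 23.7 kcal/mol above the complex of the two partners, in electronic energy at ωB97M-V/def2-TZVP//B3LYP-D3(BJ)/def2-SVP in the gas phase. In free energy it gives a barrier that comes to 26.6 kcal/mol above the complex of the two partners, in free energy (harmonic, 1 M) at ωB97M-V/def2-TZVP//B3LYP-D3(BJ)/def2-SVP in the gas phase. Counted from the complex of the two partners the barrier in electronic energy at B3LYP-D3(BJ)/def2-SVP in the gas phase is 10.1 kcal/mol higher than counted from the separated molecules. One caution: in a basis of this size each partner borrows the other's basis functions once the two are close, which lowers the complex and the transition state by a few kcal/mol against the separated molecules (basis-set superposition).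

What remains is where the step leads. The path has a reaction energy that comes to -26.6 kcal/mol between the minima at the two ends of the path, in electronic energy at ωB97M-V/def2-TZVP//B3LYP-D3(BJ)/def2-SVP in the gas phase. It also has a reaction energy that comes to -21.6 kcal/mol between the minima at the two ends of the path, in electronic energy at B3LYP-D3(BJ)/def2-SVP in the gas phase. The step shows a reaction energy that comes to -33.8 kcal/mol between the separate, relaxed molecules of the two sides, in electronic energy at ωB97M-V/def2-TZVP//B3LYP-D3(BJ)/def2-SVP in the gas phase. The blind forecast of -23.0 kcal/mol for the reaction energy in electronic energy between the separate, relaxed molecules of the two sides at ωB97M-V/def2-TZVP//B3LYP-D3(BJ)/def2-SVP in the gas phase proved 10.8 kcal/mol too high.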